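The forecaster thought of a cyclic transition state at first sight of the structures.

The drawing is `C[CH2:9][B:8]1OCCO1.C1COC([C:7](=[O:6])[OH:4])O1>>C[CH3:9].C1COC([C:7]([O:6][B:8]2OCCO2)=[O:4])O1`.

As drawn, from left to right, this step is a protonolysis of a carbon-boron bond by a carboxylic acid through a six-membered ring.

Partner A is `C[CH2:9][B:8]1OCCO1`, which bears B8 and C9, and partner B is `[O:6]=[C:7]([OH:4])C1OCCO1`, which bears H4, O4, O6 and C7.

Partner B holds H4 on O4, and O6 is doubly bonded to C7. Partner A holds C9 on B8, and B8 stands in a five-membered ring with two oxygen atoms. Two bonds form, B8-O6 and C9-H4, and two break, B8-C9 and H4-O4. In the drawn product, C7-O6 drops to a single bond and O4-C7 rises to a double bond. At the transition state the reacting atoms H4, O4, C7, O6, B8 and C9 form a ring of six atoms.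

What should make this step hard? The forecaster reasoned that C9 would be the difficult atom. It argued that an alkyl carbon on boron would be only weakly polarized and would have no way to carry a growing negative charge. Oxygen lone pairs in the ring should weaken the Lewis acidity of B8, and the early contact between O6 and boron would then be weak. The acid was thought to be a modest proton donor. With no solvent to help the proton and with an entropy penalty for bringing two molecules together, the climb should be harder still. The forecaster concluded that all of this would add to the barrier.

Where should the proton stand at the top? The forecaster pictured H4 roughly midway between O4 and C9, somewhat nearer O4. It reasoned that H4-O4 would be stretched but unbroken and that C9-H4 would be only partly made.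

What look should the transition state have? The forecaster argued that an exergonic step would not have a very late structure. It reasoned that the poor basicity of C9 would push the proton transfer along. It concluded that the transition state would be central.

How high is the climb, then? Here the level is ωB97M-V/def2-TZVP//B3LYP-D3(BJ)/def2-SVP in the gas phase, energies are told in free energy (harmonic, 1 M) and a barrier is measured from the separated molecules, save where something else is named. Between the two ends of the step lies a reaction energy of -16.5 kcal/mol between the separate, relaxed molecules of the two sides, in free energy (harmonic, 1 M) at ωB97M-V/def2-TZVP//B3LYP-D3(BJ)/def2-SVP in the gas phase. The saddle point demands 47.1 kcal/mol of electronic energy to distort partner A into its transition-state shape at B3LYP-D3(BJ)/def2-SVP in the gas phase. The same saddle point calls for 37.2 kcal/mol of electronic energy to distort partner B into its transition-state shape at B3LYP-D3(BJ)/def2-SVP in the gas phase. Against that cost stands an electronic interaction energy of -63.9 kcal/mol between the two distorted partners at the transition state at B3LYP-D3(BJ)/def2-SVP in the gas phase. Now the climb itself. Level after level on the same structures (the saddle point and the minima on both sides, from B3LYP-D3(BJ)/def2-SVP), the barrier in free energy (harmonic, 1 M) above the separated molecules in the gas phase reads 32.4 kcal/mol at B3LYP-D3(BJ)/def2-SVP, 43.5 kcal/mol at B3LYP/6-31G(d), 39.6 kcal/mol at B3LYP-D3(BJ)/def2-TZVP, 34.6 kcal/mol at PBE0-D3(BJ)/def2-TZVP and 36.5 kcal/mol at ωB97M-V/def2-TZVP. The blind forecast of 39.0 kcal/mol for the barrier in free energy (harmonic, 1 M) above the separated molecules at ωB97M-V/def2-TZVP//B3LYP-D3(BJ)/def2-SVP in the gas phase proved 2.5 kcal/mol too high.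

With the barrier settled, the question turns to H4, the atom in transit between two heavy atoms. What moves at the saddle point? The structure there has a single imaginary frequency of 1204i cm-1. In that motion, H4-O4 makes up 52% of the stretching of the four forming and breaking bonds in the imaginary mode, and C9-H4 makes up 46% of the stretching of the four forming and breaking bonds in the imaginary mode.

How long are the two bonds to H4? On the carbon side the calculation has C9-H4 at 1.10 Å at the product end of the path and C9-H4 at 1.35 Å at the transition state. The forecast of 1.45 Å for C9-H4 proved 0.10 Å too long, which counts as a hit.

On the oxygen side come H4-O4 at 0.99 Å at the reactant end of the path and H4-O4 at 1.29 Å at the transition state. The forecast of 1.18 Å for H4-O4 proved 0.11 Å too short.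

The other two bonds of the ring belong to boron. Around that atom the optimised structure has B8-O6 at 1.55 Å and B8-C9 at 1.82 Å.

Where does the charge go on the way to the saddle point? Charges are IAO charges and bond orders are Wiberg bond orders in the IAO basis, at B3LYP-D3(BJ)/def2-SVP. The atom O6 carries -0.49 e on O6 at the reactant end of the path and -0.36 e on O6 at the transition state. The atom C9 carries -0.39 e on C9 at the reactant end of the path and -0.45 e on C9 at the transition state. Between the two molecules, partner B has given up 0.14 e of charge at the transition state, and partner A has taken up 0.14 e of charge at the transition state.

The last question is how far each bond has come, and how the whole change is spread along the path. B8-O6 has made 68% of its change in bond order at the transition state, and C9-H4 has made 38% of its change in bond order. Of the two bonds that break, B8-C9 has made 41% of its change in bond order, and H4-O4 has made 49% of its change in bond order. B8-O6 is further along than B8-C9 at the transition state. The four forming and breaking bonds have made 49% of their change in bond order on average at the transition state. The step has a synchronicity of 0.87 at the transition state. Along the path the bonds change in one stage. The blind forecast that the transition state would be central holds: this is a central transition state.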